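A: Start with the drawing, `COC(=O)C[C:3]1=[CH:4][C@@H:1]2O[C@H:5]1[CH:6]=[CH:2]2`. C3 carries a methylene group, and that methylene carries the methyl ester. C4 holds one hydrogen, and a double bond joins C3 and C4.

B: And the rest of the skeleton?

A: The drawn carbon ring has six members, and one oxygen bridges it. That oxygen sits on C1 and C5, the two bridgeheads. C2 and C6 are joined by the second double bond, and each holds one hydrogen and no other group.

B: Which bonds can go?

A: There are two ways to come apart. On path 2, C1-C4 and C5-C3 break: `COC(=O)C[C:3]1=[CH:4][C@@H:1]2O[C@H:5]1[CH:6]=[CH:2]2>>COC(=O)C[C:3]#[CH:4].o1[cH:1][cH:2][cH:6][cH:5]1`. The ester side chain leaves on the alkyne `C#CCC(=O)OC`, and bare furan, `[cH:6]1[cH:2][cH:1]o[cH:5]1`, remains. On path 1, C1-C2 and C5-C6 break: `COC(=O)C[C:3]1=[CH:4][C@@H:1]2O[C@H:5]1[CH:6]=[CH:2]2>>COC(=O)C[c:3]1[cH:4][cH:1]o[cH:5]1.[CH:2]#[CH:6]`. Acetylene, `C#C`, leaves, and the side chain stays on the furan ring of `COC(=O)Cc1ccoc1`.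

B: Does the side chain stand on any bond that breaks?

A: On path 2 it stands on C3, one end of C5-C3. On path 1 it stands on neither broken bond, though C3 is a neighbour of C5. The oxygen stays on C1 and C5 on both paths.

B: What would one have expected from these structures alone?

A: The forecaster thought that the forming furan would bring a similar gain on both paths. It reasoned that the difference would lie in the alkyne fragment and in the carbon set free. The forecaster argued that a substituted alkyne would be better off than bare acetylene. It expected that the ester side chain would help C3 as C5-C3 lengthened. C2 and C6 should get no such help with only hydrogen on them. The forecaster expected that path 2 would have the lower barrier. What follows is electronic energy at ωB97M-V/def2-TZVP on geometries from B3LYP-D3(BJ)/def2-SVP in the gas phase wherever nothing else is named, with each barrier counted from the reactant at its lowest located minimum. The blind forecast that path 2 would have the lower barrier does not hold: the barrier in electronic energy above the reactant at its lowest located minimum at ωB97M-V/def2-TZVP//B3LYP-D3(BJ)/def2-SVP in the gas phase on path 2, 41.9 kcal/mol, and that on path 1, 41.3 kcal/mol, are about the same.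

B: What do the two transition states look like, starting with path 2?

A: The bond orders are of Wiberg's kind, in the IAO basis, at B3LYP-D3(BJ)/def2-SVP. C1-C4 at the transition state of path 2, 2.13 Å, is shorter than C5-C3, 2.18 Å. As for progress, at the transition state of path 2, C5-C3 and C1-C4 are about equally far along.

B: And path 1, where acetylene leaves?

A: C5-C6 at the transition state of path 1, 2.12 Å, is shorter than C1-C2, 2.18 Å. Here too, on progress, at the transition state of path 1, C1-C2 and C5-C6 are about equally far along.

B: Where do these saddle points stand between reactant and products?

A: The transition state is central in both paths. The two paths are about the same in the mean share of their change in bond order that the two breaking bonds have made and the synchronicity, all at the transition state.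

B: How do the two barriers compare, then?

A: The barrier in electronic energy above the reactant at its lowest located minimum at ωB97M-V/def2-TZVP//B3LYP-D3(BJ)/def2-SVP in the gas phase of path 1 and that of path 2 lie 0.6 kcal/mol apart, which counts as about the same. Path 1 and path 2 lie too close to name a winner.

B: What do the separated fragments of each path give?

A: The reaction energy in electronic energy between the separate, relaxed molecules of the two sides at ωB97M-V/def2-TZVP//B3LYP-D3(BJ)/def2-SVP in the gas phase on path 2, 16.3 kcal/mol, and that on path 1, 17.2 kcal/mol, are about the same.

B: And the barriers from the method behind the geometries?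

A: The barrier in electronic energy above the reactant at its lowest located minimum at B3LYP-D3(BJ)/def2-SVP in the gas phase on path 2, 36.3 kcal/mol, and that on path 1, 36.3 kcal/mol, are about the same.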